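`O=[C:3]([CH:8]=[N+:1]=[N-:9])[CH2:4]C1OCCO1`

Which atoms and groups take part when C4-C8 is made and C4-C3 and C8-N1 are broken in `O=[C:3]([CH:8]=[N+:1]=[N-:9])[CH2:4]C1OCCO1>>[N:9]#[N:1].O=[C:3]=[CH:8][CH2:4]C1OCCO1`?

The step drawn here, read from left to right, is a Wolff rearrangement.

The reactant `O=[C:3]([CH:8]=[N+:1]=[N-:9])[CH2:4]C1OCCO1` is a diazo ketone. Its chain holds three carbons in a row: C8, C3 and C4. C3 is the carbonyl carbon: it carries the doubly bonded oxygen and has two carbon neighbours, C8 and C4. C8 is the diazo carbon: it bears one hydrogen, and a double bond joins it to N1. N1 carries a formal positive charge. N9, the terminal nitrogen, carries a formal negative charge, and a double bond joins it to N1 as drawn. C4 is a methylene carbon with two hydrogens, and its remaining bond goes to the acetal carbon of a dioxolane ring. That ring has five members, two oxygens and three carbons, and none of its bonds changes in this reaction.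

One molecule goes in and two come out. C8-N1 breaks, and N1 and N9 part from the carbon chain as dinitrogen, `[N:9]#[N:1]`. N1-N9 rises to a triple bond. C4-C3 breaks and C4-C8 forms: the methylene carbon C4 exchanges C3 for C8 as its carbon neighbour, and it keeps its two hydrogens and the ring. C3-C8 rises to a double bond.

The organic product `O=[C:3]=[CH:8][CH2:4]C1OCCO1` is a ketene: C3 now bears two double bonds, one to oxygen and one to C8, and C8 bears its hydrogen and the new single bond to C4.

Counted from the reactant at its lowest located minimum; in this class one molecule passes through the saddle point; all at B3LYP-D3(BJ)/def2-SVP, geometries and harmonic frequencies too, as an ideal gas at 298.15 K and 1 atm. From electronic to Gibbs free energy a barrier adds three changes: zero-point energy, thermal enthalpy, and entropy times minus the temperature. In electronic energy 44.4 kcal/mol, in free energy 38.2 kcal/mol: this reaction's correction comes to -6.2 kcal/mol. One molecule keeps its translation and nearly all its rotation: the entropy term alone comes to -3.1 kcal/mol. 104 reactions counted for the class: a median correction of -4.9 kcal/mol, four in five between -5.6 kcal/mol and -3.6 kcal/mol; here it lies under that range. A margin of 1.3 kcal/mol around the electronic barrier less 4.9 kcal/mol took in at least four in five of these reactions: keep it for a further reaction. 44.4 kcal/mol less 4.9 kcal/mol leaves 39.5 kcal/mol; computed: 38.2 kcal/mol; the gap, 1.3 kcal/mol, lies inside the margin; the margin is the longer of that range's two sides from the median, so a reaction beyond the end nearer the median can still lie inside it. This step's electronic barrier is better taken from ωB97M-V/def2-TZVP, which on the same geometries gives 32.4 kcal/mol.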